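In `[nH]1c([c:3]([c:1](C(=O)OCC)c2cc([N+]([O-])=O)ccc12)[O-:7])=O.C[CH2:2][Br:8]>>CCOC([c:1]1[c:3]([O:7][CH2:2]C)c(=O)[nH]c2ccc([N+]([O-])=O)cc21)=O.[Br-:8]`, two bonds are at issue: O7-C2 forms and C2-Br8 breaks. The step is an SN2 attack on an alkyl halide by an aryloxide. What stands around these atoms? O7 is drawn as the anionic oxygen on C3, a ring carbon flanked by the ring carbonyl and by C1, which carries the ester group. The ring carbonyl is joined to the ring nitrogen with its hydrogen, and a nitro group sits on the fused benzene ring. C2 carries a methyl group besides Br8.

Several things need knowing at the transition state. How long is each reacting bond, and how does it compare with the same bond in the structures on either side? How much bonding does each one carry there? For the bond that breaks, the calculation returns C2-Br8 measuring 1.98 Å at the path's reactant end, set against a C2-Br8 distance of 2.59 Å at the transition state. For the bond that forms, the optimised structures show O7-C2 measuring 1.94 Å at the saddle and an O7-C2 distance of 1.46 Å in the path's last minimum.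

Bonding needs its own measure, and here GFN2-xTB supplied charges and Wiberg bond orders. The two reacting bonds carry an O7-C2 bond order of 0.36 at the transition state and a C2-Br8 bond order of 0.41. Does the change reach beyond these two bonds, into the ring at O7? The neighbouring bonds have a C3-O7 bond order of 1.36 and a C1-C3 bond order of 1.40. Which partner gives electrons? The substrate has given up charge at the saddle point, and the bromoethane has taken up charge at the saddle point.

What remains to be asked is the height of the step. A neural network potential named OrbMol v2 produced the energies and geometries. Energies are gas-phase electronic energy, measured from the complex of both partners, unless noted. The calculation arrives at a barrier of 20.8 kcal/mol. A single initial conformer stands behind the barrier. The potential was trained to match ωB97M-V with def2-TZVPD.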